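What can one know from a drawing alone? The forecaster could see the structures and the bonds that change, but it could see no energy, no length and no bond order. The step on the page is this: `C[C:3]1=[C:5](c2ccc(Cl)cc2)[CH2:6]C[CH2:8]1>>C[C:3]1=[CH:8]C[CH:6]=[C:5]1c1ccc(Cl)cc1.[H][H]`.

The step drawn here, read from left to right, is a loss of dihydrogen from a five-membered ring (a 1,4-elimination across the ring).

What does the drawing settle? The ring holds five carbons, and C3 and C5 share its double bond. C3 carries a methyl group and C5 a para-chlorophenyl ring. C8 is bonded to C3 and C6 to C5, and a methylene group links C6 and C8. H8 leaves C8 and H6 leaves C6, so C8-H8 and H6-C6 break and H6-H8 forms. In the drawn product C6-C5 and C3-C8 rise to double bonds, while C5-C3 drops to a single bond. The drawing says nothing of what this costs, or of how far each bond has moved at the saddle point.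

The forecaster reasoned that two strong carbon-hydrogen bonds would have to stretch far before H6-H8 could pay back much. It argued that the two hydrogens would start apart and would have to pucker inward. It reasoned that the methyl and aryl groups would stabilise the emerging diene, but it judged that the gain should stay limited since neither group stood on a carbon losing hydrogen. It guessed a definite figure for the barrier. It pictured H6-H8 as largely formed at the transition state and guessed a length only moderately beyond that of free dihydrogen. It expected H6-C6 to be stretched well past the midpoint of its breaking. The forecaster concluded that the transition state would be late, since the forming bond would be nearly made and the breaking bonds would be far along.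

What has to be known first is where the hydrogens start. Both begin on their carbons, with H6-C6 at 1.11 Å at the reactant end of the path and C8-H8 at 1.11 Å. How far does the saddle point pull them? The optimised structure has H6-C6 at 1.57 Å at the transition state. The forecast of 1.48 Å for H6-C6 proved 0.09 Å too short, which counts as a hit. For the partner bond, H6-C6 at the transition state, 1.57 Å, and C8-H8, 1.59 Å, are about the same. And the new bond? Dihydrogen ends with H6-H8 at 0.76 Å at the product end of the path, and the saddle point carries H6-H8 at 0.99 Å at the transition state. On that distance, the forecast of 0.98 Å for H6-H8 proved 0.01 Å too short, which counts as a hit.

Lengths alone leave open how much bonding remains, and that needs a second measure. By bond order is meant the Wiberg bond order in the IAO basis, by charge the IAO charge, at B3LYP-D3(BJ)/def2-SVP. The saddle point shows H6-H8 with a bond order of 0.49 at the transition state, and the bond order of H6-C6 at the transition state, 0.40, and that of C8-H8, 0.39, are about the same. What of the ring bonds? The calculation has C6-C5 with a bond order of 1.34 at the transition state, C3-C8 with a bond order of 1.38 and C5-C3 with a bond order of 1.40. Has charge moved on the atoms? For the hydrogen leaving C6, the calculation sets 0.12 e on H6 at the reactant end of the path beside 0.00 e on H6 at the transition state. Its carbon has -0.24 e on C6 at the reactant end of the path beside -0.16 e on C6 at the transition state.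

How far is each bond on its way? H6-H8 has covered 49% of the way to its product bond order, H6-C6 has covered 57% of the way to its product bond order and C8-H8 has covered 59% of the way to its product bond order. Are the two carbon-hydrogen bonds out of step? C8-H8 and H6-C6 are about equally far along at the transition state, and along the path C8-H8 and H6-C6 change together. As for the whole path, the path has a single stage. On average the three forming and breaking bonds stand at 55% of their change in bond order at the transition state. Where does that leave the saddle point? The blind forecast that the transition state would be late does not hold: this is a central transition state.

Only the cost remains to be asked about. Unless something else is named, barriers are counted from the reactant at its lowest located minimum and given in free energy (harmonic, 1 atm), in the gas phase, at ωB97M-V/def2-TZVP//B3LYP-D3(BJ)/def2-SVP. The overall step carries a 17.4 kcal/mol reaction energy between the separate, relaxed molecules of the two sides, in free energy (harmonic, 1 atm) at ωB97M-V/def2-TZVP//B3LYP-D3(BJ)/def2-SVP in the gas phase. Does a surrounding medium change the climb? At B3LYP-D3(BJ)/def2-SVP, in electronic energy, a conductor-like polarizable continuum model of acetonitrile in place of the gas phase moves the barrier, counted from the reactant at its lowest located minimum, by 0.6 kcal/mol: the two values count as about the same. How high is the saddle point itself? Keeping the structures of the saddle point and of the minima on both sides as B3LYP-D3(BJ)/def2-SVP gave them, the barrier in free energy (harmonic, 1 atm) above the reactant at its lowest located minimum in the gas phase is 56.2 kcal/mol at B3LYP-D3(BJ)/def2-SVP, 61.1 kcal/mol at B3LYP/6-31G(d), 62.9 kcal/mol at M06-2X/6-31G(d), 61.5 kcal/mol at ωB97X-D/def2-TZVP and 59.8 kcal/mol at ωB97M-V/def2-TZVP. The blind forecast of 56.0 kcal/mol for the barrier in free energy (harmonic, 1 atm) above the reactant at its lowest located minimum at ωB97M-V/def2-TZVP//B3LYP-D3(BJ)/def2-SVP in the gas phase proved 3.8 kcal/mol too low.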